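Notes to self on what "the barrier" means for this cycloaddition. Start with the structures as drawn. The diene `[CH2:1]=[CH:6][C:5](=[CH2:9])Cl` carries a chlorine on C5, an inner carbon; its two ends, C1 and C9, are plain methylene groups, and C6 bears only hydrogen. The alkene partner `[CH2:7]=[CH:4]C(=O)OC` has the methyl ester group on C4, while C7 is an unsubstituted methylene end. The labelled reaction is `Cl[C:5]([CH:6]=[CH2:1])=[CH2:9].COC(=O)[CH:4]=[CH2:7]>>COC(=O)[C@@H:4]1[CH2:1][CH:6]=[C:5](Cl)[CH2:9][CH2:7]1`.

Reading off the product: C1-C4 forms and C9-C7 forms, so a six-membered carbocycle closes. C1-C6 drops to a single bond, C5-C9 drops to a single bond, C4-C7 drops to a single bond, and C6-C5 rises to a double bond. The chlorine ends up on the ring alkene, and the ester sits on the stereocentre C4, next to C1. At the saddle point the reacting atoms form a ring of six, endo, with the diene s-cis.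

Open questions. How high is the saddle point? From which starting point is that height counted, and how far apart do the two possible zeros lie? What do other levels give on the same geometries? Does a continuum solvent move the number?

Convention before any number: energies are given in electronic energy at ωB97M-V/def2-TZVP//B3LYP-D3(BJ)/def2-SVP in the gas phase, unless something else is named, and a barrier is counted from the separated molecules. For the height, the calculation gives a 17.0 kcal/mol barrier in electronic energy above the separated molecules at ωB97M-V/def2-TZVP//B3LYP-D3(BJ)/def2-SVP in the gas phase.

Now the starting point. The two partners form a complex on the way in, and with that complex as the zero the same saddle point shows an 18.3 kcal/mol barrier in electronic energy above the complex of the two partners at ωB97M-V/def2-TZVP//B3LYP-D3(BJ)/def2-SVP in the gas phase. At the level of the geometry itself, counted from the complex of the two partners the barrier in electronic energy at B3LYP-D3(BJ)/def2-SVP in the gas phase is 2.7 kcal/mol higher than counted from the separated molecules. Keep basis-set superposition in mind: with a double-zeta basis, partners that sit close use each other's basis functions, so the complex and the saddle point both come out a few kcal/mol too low relative to the separated molecules.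

Next, the level of theory, geometries kept fixed. Side by side, the barrier in electronic energy above the separated molecules in the gas phase, always with the saddle point and the minima on both sides as optimised at B3LYP-D3(BJ)/def2-SVP, comes to 10.1 kcal/mol at B3LYP-D3(BJ)/def2-SVP, 16.1 kcal/mol at M06-2X/def2-TZVP, 8.5 kcal/mol at PBE0-D3(BJ)/def2-SVP, 17.6 kcal/mol at ωB97X-D/def2-TZVP and 17.0 kcal/mol at ωB97M-V/def2-TZVP. The shifts against the geometry's own level come one at a time. Going from B3LYP-D3(BJ)/def2-SVP to M06-2X/def2-TZVP//B3LYP-D3(BJ)/def2-SVP, in electronic energy in the gas phase, raises the barrier, counted from the separated molecules, by 6.0 kcal/mol. Going from B3LYP-D3(BJ)/def2-SVP to ωB97X-D/def2-TZVP//B3LYP-D3(BJ)/def2-SVP, in electronic energy in the gas phase, raises the barrier, counted from the separated molecules, by 7.5 kcal/mol. For the remaining functional, going from B3LYP-D3(BJ)/def2-SVP to PBE0-D3(BJ)/def2-SVP//B3LYP-D3(BJ)/def2-SVP, in electronic energy in the gas phase, lowers the barrier, counted from the separated molecules, by 1.6 kcal/mol.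

Finally the medium, two continuum models. Going from the gas phase to a conductor-like polarizable continuum model of toluene at B3LYP-D3(BJ)/def2-SVP, in electronic energy, moves the barrier, counted from the separated molecules, by 0.2 kcal/mol, which counts as about the same. Going from the gas phase to a conductor-like polarizable continuum model of acetonitrile at B3LYP-D3(BJ)/def2-SVP, in electronic energy, moves the barrier, counted from the separated molecules, by 0.5 kcal/mol, which counts as about the same.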